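Which bonds have to be made and broken in `C[C:5](=[O:3])[N-:2][N+:4]#[C:1]c1ccoc1>>C[c:5]1[o:3][c:1](-c2ccoc2)[n:4][n:2]1`, and what allowance belongs on the barrier of a step like this one?

As drawn, from left to right, this step is a ring closure of an N-acyl nitrile imine to a 1,3,4-oxadiazole.

The one bond to be made is C1-O3, and three further bonds stay in place while their drawn order changes. Reading the reactant from the left, a methyl group sits on C5, and C5 carries a double bond to O3 and a single bond to N2. N2 bears the formal negative charge and is joined to N4, which bears the formal positive charge. N4 is triply bonded to C1, and C1 carries a furan ring, attached through a ring carbon that has no bond to the ring oxygen. The reactant is therefore an open chain of five heavy atoms, O3, C5, N2, N4 and C1, with O3 at one end and C1 at the other.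

The new bond joins those two ends. C5-O3 drops to a single bond and N2-C5 rises to a double bond. C1-N4 is triple in the reactant and double in the product. The bond between the two nitrogens is single on both sides as drawn. The product has a new five-membered ring of C1, N4, N2, C5 and O3, and it carries neither formal charge. O3 now bears two carbons, C1 and C5, while C1 keeps the furan ring and C5 the methyl group. Reactant and product are isomers, with the same atoms on both sides.

Gas phase, electronic energies, barriers from the reactant at its lowest located minimum; the geometries come from B3LYP-D3(BJ)/def2-SVP. At B3LYP-D3(BJ)/def2-SVP this step's barrier is 6.3 kcal/mol, at B3LYP-D3(BJ)/def2-TZVP 5.6 kcal/mol: a move by -0.7 kcal/mol. That move has a median of -0.2 kcal/mol in its class (97 steps computed alike) and runs from -0.9 kcal/mol to -0.1 kcal/mol in eight of ten: this step lies inside that span. Between B3LYP-D3(BJ)/def2-SVP and B3LYP-D3(BJ)/def2-TZVP the class's median move is small, -0.2 kcal/mol: on a next step of this class computed alike it is the allowance that counts: 0.7 kcal/mol around the barrier at B3LYP-D3(BJ)/def2-SVP with the median added, as in eight of ten or more of these steps. This step's own sum, 6.1 kcal/mol, misses its barrier at B3LYP-D3(BJ)/def2-TZVP by 0.5 kcal/mol: within the allowance; taken as it is, the barrier at B3LYP-D3(BJ)/def2-SVP misses that at B3LYP-D3(BJ)/def2-TZVP by 0.7 kcal/mol; this step is one of the 97 steps counted.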